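`O=[N+]([O-])c1ccc(/[CH:8]=[S+:4]/[O-:5])cc1.FC(F)(F)[C:3]#[CH:7]`

Notes on the sulfine step. Start with the drawing. C8 carries a nitrophenyl ring and one hydrogen and is double-bonded to S4. S4 holds O5, with a formal plus on sulfur and a formal minus on oxygen. On the other partner, C3 carries the trifluoromethyl group and is triple-bonded to C7, which bears a hydrogen.

The whole change as drawn: `O=[N+]([O-])c1ccc(/[CH:8]=[S+:4]/[O-:5])cc1.FC(F)(F)[C:3]#[CH:7]>>O=[N+]([O-])c1ccc([C@@H:8]2[S:4][O:5][CH:7]=[C:3]2C(F)(F)F)cc1`.

As drawn, from left to right, this step is a 1,3-dipolar cycloaddition of a sulfine (a thiocarbonyl oxide) to an alkyne.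

Two bonds form, C8-C3 and O5-C7, and the new ring runs through five atoms: C8, S4, O5, C7 and C3. C8-S4 drops to a single bond and C3-C7 drops to a double bond.

The forecaster reasoned that the nitrophenyl group pulled electron density out of the dipole and that the trifluoromethyl group left the alkyne electron-poor as well. That pairing of two electron-deficient partners should push the barrier up. The forecaster judged sulfines moderately reactive and alkynes poorer dipolarophiles than alkenes. The forecaster expected a downhill step; it reasoned that two new sigma bonds for two pi bonds would pay, and that the weak sulfur-oxygen single bond and the lost dipole would temper the gain.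

Now for the climb. Barriers are counted from the separated molecules; unless something else is named they are given in electronic energy, in the gas phase, at ωB97M-V/def2-TZVP//B3LYP-D3(BJ)/def2-SVP. The calculation finds a barrier in electronic energy above the separated molecules at ωB97M-V/def2-TZVP//B3LYP-D3(BJ)/def2-SVP in the gas phase that comes to 15.0 kcal/mol.

The blind forecast of 19.0 kcal/mol for the barrier in electronic energy above the separated molecules at ωB97M-V/def2-TZVP//B3LYP-D3(BJ)/def2-SVP in the gas phase lies 4.0 kcal/mol over the calculated value.

Same saddle point, other levels. Keeping the structures of the saddle point and of the minima on both sides as B3LYP-D3(BJ)/def2-SVP gave them, the barrier in electronic energy above the separated molecules in the gas phase is 5.1 kcal/mol at B3LYP-D3(BJ)/def2-SVP, 9.5 kcal/mol at M06-2X/6-311+G(d,p), 8.4 kcal/mol at M06-2X/6-31G(d), 15.9 kcal/mol at M06-2X/def2-TZVP and 15.0 kcal/mol at ωB97M-V/def2-TZVP. Next I set these against the level that made the geometries. In electronic energy in the gas phase, the change from B3LYP-D3(BJ)/def2-SVP to M06-2X/6-31G(d)//B3LYP-D3(BJ)/def2-SVP raises the barrier, counted from the separated molecules, by 3.3 kcal/mol. Likewise, in electronic energy in the gas phase, the change from B3LYP-D3(BJ)/def2-SVP to M06-2X/6-311+G(d,p)//B3LYP-D3(BJ)/def2-SVP raises the barrier, counted from the separated molecules, by 4.4 kcal/mol. In the third comparison, in electronic energy in the gas phase, the change from B3LYP-D3(BJ)/def2-SVP to M06-2X/def2-TZVP//B3LYP-D3(BJ)/def2-SVP raises the barrier, counted from the separated molecules, by 10.8 kcal/mol.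

Solvent comes last. Going from the gas phase to a conductor-like polarizable continuum model of toluene at B3LYP-D3(BJ)/def2-SVP, in electronic energy, raises the barrier, counted from the separated molecules, by 1.7 kcal/mol. Keeping that solvent and switching the model, going from the gas phase to the SMD (solvation model based on density) continuum model of toluene at B3LYP-D3(BJ)/def2-SVP, in electronic energy, raises the barrier, counted from the separated molecules, by 1.4 kcal/mol. A second solvent comes next: going from the gas phase to a conductor-like polarizable continuum model of acetonitrile at B3LYP-D3(BJ)/def2-SVP, in electronic energy, raises the barrier, counted from the separated molecules, by 3.3 kcal/mol. With its other model, going from the gas phase to the SMD (solvation model based on density) continuum model of acetonitrile at B3LYP-D3(BJ)/def2-SVP, in electronic energy, raises the barrier, counted from the separated molecules, by 2.4 kcal/mol.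

Where does the step lead? The path ends with a reaction energy in electronic energy between the minima at the two ends of the path at ωB97M-V/def2-TZVP//B3LYP-D3(BJ)/def2-SVP in the gas phase that comes to -54.3 kcal/mol. The geometry's own level gives a reaction energy in electronic energy between the minima at the two ends of the path at B3LYP-D3(BJ)/def2-SVP in the gas phase that comes to -61.4 kcal/mol. The two sides as free molecules show a reaction energy in electronic energy between the separate, relaxed molecules of the two sides at ωB97M-V/def2-TZVP//B3LYP-D3(BJ)/def2-SVP in the gas phase that comes to -59.9 kcal/mol.

The blind forecast of -32.0 kcal/mol for the reaction energy in electronic energy between the separate, relaxed molecules of the two sides at ωB97M-V/def2-TZVP//B3LYP-D3(BJ)/def2-SVP in the gas phase lies 27.9 kcal/mol over the calculated value.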